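In `C[C:4]1=[CH:13][CH:12]=[C:2](C2CC2)[CH2:10][CH2:11]1.[CH:6]#[CH:5]>>C[c:4]1[cH:13][cH:12][c:2](C2CC2)[cH:10][cH:11]1.[CH2:6]=[CH2:5]`, H10-C6 and H11-C5 have to form, and H10-C10 and C11-H11 have to break. As drawn, from left to right, this step is a transfer of two hydrogens from a cyclohexadiene to an alkyne, drawn as one step. Partner A is `C[C:4]1=[CH:13][CH:12]=[C:2](C2CC2)[CH2:10][CH2:11]1`, which bears C2, H10, C4, H11, C10, C11, C12 and C13, and partner B is `[CH:6]#[CH:5]`, which bears C5 and C6.

Partner A carries a six-membered ring. The two hydrogens that leave sit on neighbouring ring carbons: H10 on C10 and H11 on C11. C10 is joined to C2, which bears the cyclopropyl group, and C11 is joined to C4, which bears the methyl group. The ring double bonds are C4-C13 and C12-C2, with C13-C12 between them. On partner B, C6-C5 is a triple bond as drawn, and on the right of the arrow it is a double bond. H10 ends up on C6 and the former H11 on C5, so each alkyne carbon receives one hydrogen.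

How far do the two hydrogens stand from their old and new carbons at the saddle point? The optimised structure has 1.51 Å for H10-C6 and 1.52 Å for H11-C5 and 1.25 Å for H10-C10 and 1.26 Å for C11-H11 at the transition state. The path starts with H10-C10 at 1.10 Å at the reactant end of the path and C11-H11 at 1.11 Å, and it finishes with H10-C6 at 1.09 Å at the product end of the path and H11-C5 at 1.09 Å.

How far has each bond travelled by then? The bond orders are of Wiberg's kind, in the IAO basis and the charges are IAO charges, at B3LYP-D3(BJ)/def2-SVP. At the transition state, H10-C6, H11-C5, H10-C10 and C11-H11 are about equally far along, and on average the four forming and breaking bonds stand at 34% of their change in bond order at the transition state. For the bonds leaving the ring, the bond order of H10-C10 at the transition state, 0.60, and that of C11-H11, 0.61, are about the same; for the bonds reaching the alkyne carbons, the bond order of H10-C6 at the transition state, 0.32, and that of H11-C5, 0.32, are about the same. This is an early transition state.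

What has happened meanwhile to the remaining bonds? The alkyne unit shows C6-C5 with a bond order of 2.48 at the transition state. Across the ring, the saddle point has C4-C13 with a bond order of 1.67, C12-C2 with a bond order of 1.67 and C13-C12 with a bond order of 1.18.

Do the hydrogens cross in one sweep, or is there a stop on the way? The path runs in one stage. Along the path H10-C10 and C11-H11 change together, and along the path H11-C5 and H10-C6 change together.

Which partner gives electrons as the hydrogens cross? Partner A has given up 0.12 e of charge at the transition state, and partner B has taken up 0.12 e of charge at the transition state.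

How high is the barrier? The setting, unless another is named: free energy (low modes after Grimme, 1 M), M06-2X/def2-TZVP//B3LYP-D3(BJ)/def2-SVP, the gas phase, with a barrier measured from the separated molecules. Keeping the structures of the saddle point and of the minima on both sides as B3LYP-D3(BJ)/def2-SVP gave them, the barrier in free energy (low modes after Grimme, 1 M) above the separated molecules in the gas phase is 28.0 kcal/mol at B3LYP-D3(BJ)/def2-SVP, 30.0 kcal/mol at B3LYP-D3(BJ)/6-31G(d), 28.2 kcal/mol at PBE0-D3(BJ)/def2-TZVP, 36.3 kcal/mol at ωB97X-D/6-311+G(d,p) and 38.4 kcal/mol at M06-2X/def2-TZVP.

What does it cost, in electronic energy, to bend each partner into shape? The electronic distortion energy of partner B at B3LYP-D3(BJ)/def2-SVP in the gas phase, 14.3 kcal/mol, is smaller than that of partner A, 23.7 kcal/mol. The 23.7 kcal/mol of electronic energy to distort partner A, the 14.3 kcal/mol of electronic energy to distort partner B and the electronic interaction energy of -15.6 kcal/mol between them add up to the barrier of 22.4 kcal/mol in electronic energy above the separated molecules at B3LYP-D3(BJ)/def2-SVP in the gas phase.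

Where does the step end? The step closes with a reaction energy of -48.6 kcal/mol at M06-2X/def2-TZVP//B3LYP-D3(BJ)/def2-SVP in the gas phase, in free energy (low modes after Grimme, 1 M), between the separate, relaxed molecules of the two sides.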